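What is drawn comes first: `C[C@H](Nc1cc([c:9](c2cccnc12)[O-:1])OC)CCCN.C[CH2:5][Br:3]>>C(C[C@H](C)Nc1cc([c:9](c2c1nccc2)[O:1][CH2:5]C)OC)CN.[Br-:3]`. In the substrate O1 bears the negative charge and sits on C9, a ring carbon flanked by the carbon with the methoxy group and by a fusion carbon of the two joined rings. In the bromoethane, C5 is a methylene carbon that bears Br3 and a methyl group. The side chain with its two nitrogens carries no label. Between the two sides of the equation, O1-C5 forms and C5-Br3 breaks.

The change drawn is a substitution of halide by an aryloxide.

How high is the barrier of this step? In which kind of energy is that height given, and from where is it counted? Before any height, the terms: energies are gas-phase electronic energy, counted from the isolated molecules, where nothing else is named. The origin of both geometries and energies is a neural network potential, OrbMol v2. On these terms the step has a barrier that comes to 5.3 kcal/mol above the separated molecules, in electronic energy. One initial conformer stands behind the barrier.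

A sceptic asks next what vibrations and the standard state do to that figure. The treatment of low modes after Grimme gives each vibration an entropy between that of a harmonic oscillator and that of a free rotor, closer to the rotor the softer the vibration, while zero-point energy and enthalpy stay harmonic. In the calculation, the barrier from the isolated molecules goes up by 12.6 kcal/mol once free energy (low modes treated after Grimme, at 298 K and 1 atm) is used instead of electronic energy. The step then stands at a barrier that comes to 17.9 kcal/mol above the separate molecules, in free energy.

Two molecules also leave the count itself open. Does it begin with the partners apart, or with the pair they form on meeting? Counting from the complex of both partners instead of the separated molecules adds 11.4 kcal/mol to the electronic barrier. Seen from that pair, the saddle point carries a barrier that comes to 16.7 kcal/mol above the complex of the two partners, in electronic energy. Beside it stands a barrier that comes to 17.0 kcal/mol above the partners' complex, in free energy. The potential imitates ωB97M-V/def2-TZVPD.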